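The bonds that have to break in `C=[C:3]1[O:5][C:4](=O)[C@:7]1(C)c1ccccn1>>C=[C:3]=[O:5].C[C:7](c1ccccn1)=[C:4]=O` are C7-C3 and C4-O5. C7-C4 rises to a double bond, and O5-C3 rises to a double bond. As drawn, from left to right, this step is a [2+2] cycloreversion of a 4-alkylidene beta-lactone to two ketenes. The reactant `C=[C:3]1[O:5][C:4](=O)[C@:7]1(C)c1ccccn1` has a four-membered ring made up of C3, O5, C4 and C7, with O5 as its one ring oxygen. C3 bears an exocyclic methylene group through a carbon-carbon double bond. C4 carries a carbonyl oxygen and is linked to the ring oxygen O5, which makes up the lactone unit. C7 is the stereocentre of the ring: besides its two ring neighbours C3 and C4, it carries a methyl group and a pyridyl group, joined through the ring carbon next to the pyridine nitrogen. The product side has two separate molecules. One, `C=[C:3]=[O:5]`, is the parent ketene, with C3 as its central carbon, doubly bonded to the methylene carbon and to O5. The other, `C[C:7](=[C:4]=O)c1ccccn1`, is a disubstituted ketene, with C4 as its central carbon, doubly bonded to the carbonyl oxygen and to C7. In this molecule C7 has three neighbours and carries no stereo mark. All energies are electronic energies in the gas phase; by reaction energy is meant the difference between the separate, relaxed molecules of the two sides; both levels are run on one set of geometries, from B3LYP-D3(BJ)/def2-SVP. This step's reaction energy is 19.4 kcal/mol at B3LYP/def2-SVP and 24.7 kcal/mol at B3LYP-D3(BJ)/def2-SVP, a shift of +5.3 kcal/mol. Within the class, over 54 counted steps, the median shift is +3.9 kcal/mol, with eight of ten between +3.2 kcal/mol and +5.5 kcal/mol; among those counted, this step lies inside that span. For a further step of this class, the estimate of the reaction energy at B3LYP-D3(BJ)/def2-SVP is the value at B3LYP/def2-SVP plus 3.9 kcal/mol, usually to within 1.6 kcal/mol, as far as that span reaches from the median; the margin tells how well the one level can stand in for the other in this class, not how accurate either is. Worked on this step, 19.4 kcal/mol plus 3.9 kcal/mol makes 23.3 kcal/mol; at B3LYP-D3(BJ)/def2-SVP the calculation gives 24.7 kcal/mol; 1.4 kcal/mol apart, inside the margin.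

How often such an estimate holds was counted on some computed cases of the class; for further cases it may hold less often.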